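Start with what is drawn in `C[C:5]#[N+:7][C-:8](C1CCCC1)[CH:3]=[CH2:2]>>C[C:5]1=[N:7][C:8](C2CCCC2)=[CH:3][CH2:2]1`: C5 carries a methyl group, and C8 carries a cyclopentyl group and a vinyl group, whose inner carbon is C3 and whose terminal methylene carbon is C2.

The step drawn here, read from left to right, is a 1,5-electrocyclisation of a C-vinyl nitrile ylide.

The reactant `C[C:5]#[N+:7][C-:8](C1CCCC1)[CH:3]=[CH2:2]` is an open chain of five heavy atoms, running C5, N7, C8, C3, C2, with the methyl group and the cyclopentyl group as its branches. As drawn, C5 is triply bonded to N7, and N7 bears the positive formal charge. N7 is singly bonded to C8, which bears the negative formal charge, so the molecule as a whole is neutral. C8 has no hydrogen: its three bonds go to N7, C3 and the cyclopentyl ring. C5 has no hydrogen either: its neighbours are the methyl carbon and N7. C3 bears one hydrogen and is doubly bonded to C2, which bears two hydrogens.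

The two ends of the chain are C5 and C2, and these are the atoms that join. C5-C2 forms, the one new bond of the step. C3-C2 drops to a single bond. C8-C3 rises to a double bond. Nothing breaks outright, and every hydrogen stays on the atom that bears it in the reactant.

What is new in the product `C[C:5]1=[N:7][C:8](C2CCCC2)=[CH:3][CH2:2]1` is a five-membered ring of one nitrogen and four carbons. The triple bond of the reactant stands there as a double bond, and neither N7 nor C8 bears a formal charge. C2 is now a ring methylene, while the methyl group stays on C5 and the cyclopentyl group on C8.

Counted from the reactant at its lowest located minimum; in this class one molecule passes through the saddle point; all at B3LYP-D3(BJ)/def2-SVP, geometries and harmonic frequencies too, as an ideal gas at 298.15 K and 1 atm. The Gibbs free energy of activation is the electronic barrier plus the changes in zero-point energy and thermal enthalpy, plus the entropy term, which is minus the temperature times the change in entropy. This reaction's barrier: 11.5 kcal/mol in electronic energy, 13.6 kcal/mol in free energy; the correction is +2.1 kcal/mol. By itself the entropy term is +3.2 kcal/mol: on one molecule's way to the saddle point, translation and nearly all rotation stay as they were. 66 reactions counted for the class: a median correction of +0.7 kcal/mol, four in five between -0.2 kcal/mol and +1.0 kcal/mol; here it lies over that range. What to try on a further reaction of the class: add 0.7 kcal/mol, allow a margin of 0.9 kcal/mol; at least four cases in five stayed inside that. For this reaction the sum is 12.2 kcal/mol, the computed barrier 13.6 kcal/mol: a gap of 1.4 kcal/mol, outside the margin.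

How often such an estimate holds was counted on some computed cases of the class; for further cases it may hold less often.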